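In `C=C/[CH:1]=[N+:2](/C)[CH2-:3].C[C:5]#[C:8]C(F)(F)F>>C=C[C@H:1]1[N:2](C)[CH2:3][C:5](C)=[C:8]1C(F)(F)F`, a vinyl group sits on C1 of the azomethine ylide, a methyl group sits on N2, and C3 is a methylene end. The alkyne carries a methyl group on C5 and, in this member, a trifluoromethyl group on C8. The second member uses the alkyne `C[C:5]#[C:8]CO`, with a hydroxymethyl group on C8 in its place. The one change therefore stands directly on an atom that gains a bond. Both alkyne carbons gain a bond in the same step, and the drawn product holds a ring of five atoms.

The forecaster reasoned that the filled orbital of the ylide would donate into the empty orbital of the alkyne, and that the barrier would depend on how low the alkyne could bring that orbital. The forecaster thought that the trifluoromethyl group on the triple bond would pull that orbital down. The hydroxymethyl group should do little to activate the triple bond. The size of the trifluoromethyl group should offset part of the electronic gain. The forecaster concluded that the trifluoromethyl member would have the lower barrier, and it guessed a size for the gap.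

The setting, unless another is named: electronic energy, ωB97M-V/def2-TZVP//B3LYP-D3(BJ)/def2-SVP, the gas phase, with a barrier measured from the separated molecules. On the direction of the effect, the blind forecast that the trifluoromethyl member would have the lower barrier holds: the barrier in electronic energy above the separated molecules at ωB97M-V/def2-TZVP//B3LYP-D3(BJ)/def2-SVP in the gas phase for the hydroxymethyl member, 1.4 kcal/mol, is higher than that for the trifluoromethyl member, -1.5 kcal/mol. Between the two members, the barrier in electronic energy above the separated molecules at ωB97M-V/def2-TZVP//B3LYP-D3(BJ)/def2-SVP in the gas phase of the hydroxymethyl member lies 2.9 kcal/mol above that of the trifluoromethyl member. The blind forecast of 3.0 kcal/mol for the gap by which the trifluoromethyl member would lie below the other, both barriers taken in electronic energy above the separated molecules at ωB97M-V/def2-TZVP//B3LYP-D3(BJ)/def2-SVP in the gas phase, came out 0.1 kcal/mol too large, which counts as a hit.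

Bond orders are Wiberg bond orders in the IAO basis, at B3LYP-D3(BJ)/def2-SVP. At the saddle points, the transition state is early in both members. C1-C8 forms at the atom that carries the change, and C3-C5 forms at the methyl-bearing end of the alkyne. The two members are about the same in the mean share of their change in bond order that the two forming bonds have made, the share of its change in bond order that C1-C8 has made, the share of its change in bond order that C3-C5 has made and the synchronicity, all at the transition state. For the overall step, the reaction energy in electronic energy between the separate, relaxed molecules of the two sides at ωB97M-V/def2-TZVP//B3LYP-D3(BJ)/def2-SVP in the gas phase for the hydroxymethyl member, -82.4 kcal/mol, is higher than that for the trifluoromethyl member, -86.1 kcal/mol. The geometry optimisations carry energies of their own: the barrier in electronic energy above the separated molecules at B3LYP-D3(BJ)/def2-SVP in the gas phase for the trifluoromethyl member, -4.1 kcal/mol, is lower than that for the hydroxymethyl member, -0.7 kcal/mol.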